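A: Take `CC[C:3]([CH:4]=[CH2:9])=[N+:1]=[N-:6]>>CC[C:3]1=[CH:4][CH2:9][N:6]=[N:1]1`. One bond has to be made, C9-N6, and as drawn none has to break. C9-C4 drops to a single bond, C4-C3 rises to a double bond, and C3-N1 drops to a single bond.

B: And N1-N6?

A: It is drawn double on both sides. The ring on the right has five atoms: C3, C4, C9, N6 and N1.

B: What is the step called?

A: The step drawn here, read from left to right, is a 1,5-electrocyclisation of a vinyldiazo compound to a 3H-pyrazole.

B: Where does the geometry come from?

A: The saddle point and the minima on both sides were optimised at B3LYP-D3(BJ)/def2-SVP, and every other level is a single point on those geometries. The level is B3LYP-D3(BJ)/def2-SVP in the gas phase and the energies are given in electronic energy, unless something else is named; a barrier is counted from the reactant at its lowest located minimum.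

B: Then what is open? How high is the barrier at each level, and how far does the number differ from one level to the next? And how much energy separates the two sides?

A: The shifts come first, one level at a time. Going from B3LYP-D3(BJ)/def2-SVP to ωB97X-D/def2-SVP//B3LYP-D3(BJ)/def2-SVP, in electronic energy in the gas phase, raises the barrier, counted from the reactant at its lowest located minimum, by 1.4 kcal/mol.

B: And the level with the other basis set?

A: Going from B3LYP-D3(BJ)/def2-SVP to ωB97X-D/6-311+G(d,p)//B3LYP-D3(BJ)/def2-SVP, in electronic energy in the gas phase, moves the barrier, counted from the reactant at its lowest located minimum, by 0.4 kcal/mol, which counts as about the same.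

B: The next functional?

A: Going from B3LYP-D3(BJ)/def2-SVP to ωB97M-V/def2-TZVP//B3LYP-D3(BJ)/def2-SVP, in electronic energy in the gas phase, moves the barrier, counted from the reactant at its lowest located minimum, by 0.4 kcal/mol, which counts as about the same.

B: And the last level?

A: Going from B3LYP-D3(BJ)/def2-SVP to M06-2X/def2-TZVP//B3LYP-D3(BJ)/def2-SVP, in electronic energy in the gas phase, raises the barrier, counted from the reactant at its lowest located minimum, by 3.5 kcal/mol.

B: Now the barriers themselves, in that order, starting from the level of the geometry.

A: The calculation gives a barrier of 25.4 kcal/mol in electronic energy above the reactant at its lowest located minimum at B3LYP-D3(BJ)/def2-SVP in the gas phase. The first single point yields a barrier of 26.7 kcal/mol in electronic energy above the reactant at its lowest located minimum at ωB97X-D/def2-SVP//B3LYP-D3(BJ)/def2-SVP in the gas phase.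

B: The second?

A: Here the saddle point stands at a barrier of 25.8 kcal/mol in electronic energy above the reactant at its lowest located minimum at ωB97X-D/6-311+G(d,p)//B3LYP-D3(BJ)/def2-SVP in the gas phase.

B: And the remaining two?

A: The third single point returns a barrier of 25.0 kcal/mol in electronic energy above the reactant at its lowest located minimum at ωB97M-V/def2-TZVP//B3LYP-D3(BJ)/def2-SVP in the gas phase. The fourth returns a barrier of 28.9 kcal/mol in electronic energy above the reactant at its lowest located minimum at M06-2X/def2-TZVP//B3LYP-D3(BJ)/def2-SVP in the gas phase.

B: What about the open-chain reactant against the ring, in the same order?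

A: The geometry's own level has a reaction energy in electronic energy between the separate, relaxed molecules of the two sides at B3LYP-D3(BJ)/def2-SVP in the gas phase that comes to -8.0 kcal/mol. The first single point has a reaction energy in electronic energy between the separate, relaxed molecules of the two sides at ωB97X-D/def2-SVP//B3LYP-D3(BJ)/def2-SVP in the gas phase that comes to -13.8 kcal/mol. The second has a reaction energy in electronic energy between the separate, relaxed molecules of the two sides at ωB97X-D/6-311+G(d,p)//B3LYP-D3(BJ)/def2-SVP in the gas phase that comes to -15.0 kcal/mol. The third has a reaction energy in electronic energy between the separate, relaxed molecules of the two sides at ωB97M-V/def2-TZVP//B3LYP-D3(BJ)/def2-SVP in the gas phase that comes to -16.1 kcal/mol. The fourth has a reaction energy in electronic energy between the separate, relaxed molecules of the two sides at M06-2X/def2-TZVP//B3LYP-D3(BJ)/def2-SVP in the gas phase that comes to -12.1 kcal/mol.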